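Look at the two reactants as drawn: `c1coc([C@:2]23[CH:5]=[CH:1][C@H:10]([CH:6]=[CH:9]2)[CH2:4][CH2:11]3)c1` and `Fc1c(F)c(F)c([C@:2]23[CH:5]=[CH:1][C@H:10]([CH:6]=[CH:9]2)[CH2:4][CH2:11]3)c(F)c1F`. Both have the same bridged skeleton. C2 and C10 are the bridgeheads, and three two-carbon bridges join them: C9-C6, C5-C1 and C11-C4. The one thing that differs is the group on C2, a 2-furyl group in one member and a pentafluorophenyl group in the other. That group stands directly on a reacting atom. C2 is one end of a breaking bond. C2-C11 breaks and C10-C4 breaks as well. The C4-C11 bridge leaves as ethylene, and the six ring atoms that stay behind become a benzene ring that carries the varied group, giving `c1ccc(-c2ccco2)cc1` in one case and `Fc1c(F)c(F)c(-c2ccccc2)c(F)c1F` in the other.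

From the structures alone, the forecaster reasoned that the group on C2 would act through the partial radical character developing at that carbon. It reasoned that the flat 2-furyl ring would lie close to coplanar with the forming benzene ring and would spread that radical density. The forecaster expected this help to appear mainly at the transition state. The forecaster thought the two ortho fluorines of the pentafluorophenyl group would twist that ring and weaken the same help. It also judged that the inductive pull of this group would do little for a carbon radical. The forecaster concluded that the 2-furyl member should have the lower barrier, and it put a figure on the gap.

Barriers are counted from the reactant at its lowest located minimum; unless something else is named they are given in electronic energy, in the gas phase, at ωB97M-V/def2-TZVP//B3LYP-D3(BJ)/def2-SVP. The blind forecast that the 2-furyl member would have the lower barrier holds: the barrier in electronic energy above the reactant at its lowest located minimum at ωB97M-V/def2-TZVP//B3LYP-D3(BJ)/def2-SVP in the gas phase for the pentafluorophenyl member, 34.0 kcal/mol, is higher than that for the 2-furyl member, 32.6 kcal/mol. On the size of the gap, the blind forecast of 1.5 kcal/mol for the gap by which the 2-furyl member would lie below the other, both barriers taken in electronic energy above the reactant at its lowest located minimum at ωB97M-V/def2-TZVP//B3LYP-D3(BJ)/def2-SVP in the gas phase, came out 0.1 kcal/mol too large, which counts as a hit. Going from one member to the other, the barrier in electronic energy above the reactant at its lowest located minimum at ωB97M-V/def2-TZVP//B3LYP-D3(BJ)/def2-SVP in the gas phase of the pentafluorophenyl member lies 1.4 kcal/mol above that of the 2-furyl member.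

What do the two transition states look like? Charges are IAO charges and bond orders are Wiberg bond orders in the IAO basis, at B3LYP-D3(BJ)/def2-SVP. The bond to ask about now is C2-C11, on the carbon that bears the varied group, and then C10-C4 at the other bridgehead. How far has each come, and what charge sits on the four carbons at their ends? The two members are about the same in the mean share of their change in bond order that the two breaking bonds have made, the charge on C2, the charge on C10, the charge on C4, the charge on C11 and the synchronicity, all at the transition state. As for its place along the path, the transition state is central in both members.

Now the end of the step, with ethylene released and the new benzene ring in place: the reaction energy in electronic energy between the separate, relaxed molecules of the two sides at ωB97M-V/def2-TZVP//B3LYP-D3(BJ)/def2-SVP in the gas phase for the 2-furyl member, -2.1 kcal/mol, and that for the pentafluorophenyl member, -2.7 kcal/mol, are about the same. The geometry step has its own pair of barriers: the barrier in electronic energy above the reactant at its lowest located minimum at B3LYP-D3(BJ)/def2-SVP in the gas phase for the pentafluorophenyl member, 26.2 kcal/mol, is higher than that for the 2-furyl member, 24.7 kcal/mol.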